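What moves in `NC([CH:7]=[O:4])[C:8](O)([OH:3])[CH2:5]O>>NC([CH:7]([OH:4])[CH2:5]O)[C:8](O)=[O:3]`? The forecaster thought first of a shift, in which the hydroxymethyl carbon C5 would leave C8 for the aldehyde carbon C7. The forecaster pictured H3 passing from O3 to O4 in the same motion. The drawing itself settles only the bookkeeping. C8 carries two hydroxyl groups and C5, C7 is the aldehyde carbon, and both C7 and C8 stand on the carbon that bears the amine. Two bonds form, C7-C5 and O4-H3, and two break, C5-C8 and O3-H3.

What would such a passage cost? The forecaster expected the bridging of C5 to be costly. It reasoned that a neutral shift would have no charge to stabilise it. It judged that the amine would be poorly placed to help. The forecaster inferred a height for the barrier from these costs.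

What would the saddle point look like? The forecaster pictured C5 roughly symmetric between C8 and C7. C7-C5 should be stretched past a normal single bond and should stay in clear bonding contact. O3-H3 should be elongated, with the proton partly transferred. The forecaster reasoned that the bridging and the proton transfer would both have progressed at the saddle. It concluded that the transition state would be central.

Each of these claims needs a number. Does a single saddle point connect the two ends at all? The saddle point has a single imaginary frequency of 557i cm-1, and the path runs in one stage.

How high does that saddle stand? Unless something else is named, an energy here is an electronic energy at B3LYP-D3(BJ)/def2-SVP in the gas phase, and a barrier is counted from the minimum at the reactant end of the path. Three answers are at hand. One is a barrier of 63.0 kcal/mol in electronic energy above the minimum at the reactant end of the path at ωB97M-V/def2-TZVP//B3LYP-D3(BJ)/def2-SVP in the gas phase. Another is a barrier of 63.2 kcal/mol in electronic energy above the minimum at the reactant end of the path at M06-2X/def2-TZVP//B3LYP-D3(BJ)/def2-SVP in the gas phase. The third is a barrier of 54.3 kcal/mol in electronic energy above the minimum at the reactant end of the path at B3LYP-D3(BJ)/def2-SVP in the gas phase. The blind forecast of 36.0 kcal/mol for the barrier in electronic energy above the minimum at the reactant end of the path at B3LYP-D3(BJ)/def2-SVP in the gas phase came out 18.3 kcal/mol too low.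

And what separates the two ends of the step? Between them stands a reaction energy in electronic energy between the minima at the two ends of the path at B3LYP-D3(BJ)/def2-SVP in the gas phase that comes to -14.9 kcal/mol.

Now the geometry, one bond at a time. What distance has to be closed between C7 and C5, and where does the saddle stand on it? The path finishes with C7-C5 measuring 1.55 Å at the product end of the path, and the saddle point has C7-C5 measuring 2.26 Å at the transition state. The forecast of 2.05 Å for C7-C5 came out 0.21 Å too short.

What of the proton on its way out? The path opens with O3-H3 measuring 0.97 Å at the reactant end of the path, and the saddle point has O3-H3 measuring 1.04 Å at the transition state. The forecast of 1.20 Å for O3-H3 came out 0.16 Å too long.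

Two bonds remain to be measured. The bond that has to go starts with C5-C8 measuring 1.55 Å at the reactant end of the path and stands with C5-C8 measuring 2.30 Å at the transition state. On the receiving oxygen the saddle point has O4-H3 measuring 1.54 Å, and the path finishes with O4-H3 measuring 0.97 Å at the product end of the path.

Which of these motions carry the imaginary mode? O4-H3 makes up 39% of the stretching of the four forming and breaking bonds in the imaginary mode, and C5-C8 makes up 32% of the stretching of the four forming and breaking bonds in the imaginary mode. C7-C5 makes up 22% of the stretching of the four forming and breaking bonds in the imaginary mode, and O3-H3 makes up 8% of the stretching of the four forming and breaking bonds in the imaginary mode.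

Distances alone leave open how much bonding is present, and that has to be asked separately. By bond order is meant the Wiberg bond order in the IAO basis, by charge the IAO charge. The bond order of C7-C5 at the transition state, 0.34, is larger than that of O4-H3, 0.20. The bond order of C5-C8 at the transition state, 0.29, is smaller than that of O3-H3, 0.65. The carbon-oxygen bonds at O3 and O4 show a C8-O3 bond order of 1.26 at the transition state and a C7-O4 bond order of 1.56.

How far has each bond travelled on its own scale? C5-C8 has covered 69% of the way to its product bond order. C7-C5 has covered 35% of the way to its product bond order. O3-H3 has covered 20% of the way to its product bond order, and O4-H3 has covered 18% of the way to its product bond order. At the transition state, C5-C8 is further along than C7-C5. Along the path O3-H3 lags behind C5-C8, and for the proton itself along the path O3-H3 and O4-H3 change together. On average the four forming and breaking bonds stand at 36% of their change in bond order at the transition state. The blind forecast that the transition state would be central does not hold: the saddle point is early.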